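`C[NH:1][CH:5](N)[CH2:7]C[C:2](O)=[CH2:4]`

Start with what sits around the reacting atoms in the drawn reactant. C5 carries two nitrogens: a plain amino group and the methylamino nitrogen N1, which holds the hydrogen H1. Next to C5 on the chain is the methylene C7, and one further methylene links C7 to C2. C2 carries a hydroxyl group and is double-bonded to the end methylene C4. The reaction as drawn is `C[NH:1][CH:5](N)[CH2:7]C[C:2](O)=[CH2:4]>>C/[N:1]=[CH:5]\N.O[C:2]1([CH3:4])C[CH2:7]1`.

Reading across the arrow, H1-N1 breaks and C4-H1 forms, so H1 moves from nitrogen to carbon. C7-C5 breaks and C2-C7 forms, so C7 changes partners. C5-N1 rises to a double bond, and C2-C4 drops to a single bond. The one molecule ends as two: `C/[N:1]=[CH:5]\N`, with its new carbon-nitrogen double bond, and `[CH3:4][C:2]1(O)C[CH2:7]1`. In the second, C2, C7 and the methylene between them make a three-membered ring, and C4 is now a methyl group. At the saddle point, the reacting atoms N1, H1, C4, C2, C7 and C5 form a ring of six atoms.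

The saddle point and the minima on both sides were optimised at B3LYP-D3(BJ)/def2-SVP, and each other level here is a single point on those geometries. What does this step cost, and how much does that number depend on the level? The level is B3LYP-D3(BJ)/def2-SVP in the gas phase and the energies are given in electronic energy, unless something else is named; a barrier is counted from the minimum at the reactant end of the path.

For this step the calculation finds a barrier of 70.3 kcal/mol in electronic energy above the minimum at the reactant end of the path at B3LYP-D3(BJ)/def2-SVP in the gas phase. The step as a whole comes with a 10.9 kcal/mol reaction energy in electronic energy between the minima at the two ends of the path at B3LYP-D3(BJ)/def2-SVP in the gas phase.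

The next level takes away the dispersion term and keeps the basis set. Single points on the same geometries give a barrier of 70.8 kcal/mol in electronic energy above the minimum at the reactant end of the path at B3LYP/def2-SVP//B3LYP-D3(BJ)/def2-SVP in the gas phase. Their figure for the whole step is a 7.0 kcal/mol reaction energy in electronic energy between the minima at the two ends of the path at B3LYP/def2-SVP//B3LYP-D3(BJ)/def2-SVP in the gas phase. At B3LYP-D3(BJ)/def2-SVP, in electronic energy, the D3(BJ) dispersion term moves the barrier, counted from the minimum at the reactant end of the path, by 0.5 kcal/mol, which counts as about the same.

The last level brings in another functional and another basis set. What does a chemist reading this barrier get there? Single points on those geometries give a barrier of 79.7 kcal/mol in electronic energy above the minimum at the reactant end of the path at ωB97M-V/def2-TZVP//B3LYP-D3(BJ)/def2-SVP in the gas phase. For the whole step they give an 11.9 kcal/mol reaction energy in electronic energy between the minima at the two ends of the path at ωB97M-V/def2-TZVP//B3LYP-D3(BJ)/def2-SVP in the gas phase. Set against B3LYP-D3(BJ)/def2-SVP, ωB97M-V/def2-TZVP//B3LYP-D3(BJ)/def2-SVP raises the barrier, counted from the minimum at the reactant end of the path, by 9.4 kcal/mol, both in electronic energy in the gas phase.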